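`COc1ccc([C:7]2=[CH:8][CH2:3][O:9][S@@:1](=O)[CH2:6]2)cc1`

A para-methoxyphenyl group sits on C7, one hydrogen on C8, two hydrogens each on C3 and C6, and a doubly bonded oxygen on S1, in the step `COc1ccc([C:7]2=[CH:8][CH2:3][O:9][S@@:1](=O)[CH2:6]2)cc1>>COc1ccc([C:7]([CH:8]=[CH2:3])=[CH2:6])cc1.O=[S:1]=[O:9]`. As drawn, from left to right, this step is a retro-hetero-Diels-Alder loss of sulfur dioxide from a sultine to a diene.

How are these atoms linked in the reactant? They form a six-membered ring that runs from S1 through O9, C3, C8, C7 and C6 back to S1. The ring holds one carbon-carbon double bond, C7-C8, and the drawing gives S1 a defined configuration.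

What stands on the product side? Two separate molecules. One is an open-chain diene with C6 and C3 as its two methylene ends and C7 and C8 as its two inner carbons, and the methoxyphenyl group stands on the inner carbon beside the end C6. The other is sulfur dioxide, made of S1, O9 and the oxygen that S1 carries in the ring.

Which bonds are gone? Two bonds break, both at methylene carbons: C6-S1 and C3-O9. The ring is open on the product side, and the sulfur unit stands apart from the carbon chain with O9 attached to S1.

Which bonds are new in kind? C6-C7 rises to a double bond, and C8-C3 rises to a double bond, while C7-C8 drops to a single bond. O9-S1 rises to a double bond.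

By reaction energy is meant the difference between the separate, relaxed molecules of the two sides; only the level of the energy changes: the geometries are those of B3LYP-D3(BJ)/def2-SVP; the energies are electronic, in the gas phase. At B3LYP-D3(BJ)/def2-SVP this step's reaction energy is 16.7 kcal/mol; at ωB97M-V/def2-TZVP it is 10.1 kcal/mol: the reaction energy shifts by -6.6 kcal/mol. Over 326 counted steps of this class, shifts run from -6.9 kcal/mol to -4.1 kcal/mol in eight cases of ten, with a median of -5.8 kcal/mol; this step, one of those counted, lies inside that span. As to a further step of the class, take 5.8 kcal/mol off its reaction energy at B3LYP-D3(BJ)/def2-SVP to estimate the one at ωB97M-V/def2-TZVP, give or take 1.7 kcal/mol, that span's farthest reach from its median; what the margin covers is the shift's spread among the counted steps, not the error of either level. Applied to this step, the rule turns 16.7 kcal/mol into 10.9 kcal/mol (less 5.8 kcal/mol); the calculation at ωB97M-V/def2-TZVP has 10.1 kcal/mol; the difference, 0.8 kcal/mol, is inside the margin.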